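How far does the barrier of `CO[C:6]([C:2](C)=[CH2:9])=[CH2:5].FC(F)[CH:3]=[O:4]>>CO[C:6]1=[C:2](C)[CH2:9][O:4][C@@H:3](C(F)F)[CH2:5]1` differ from one level of theory to the next?

Start with the bonds that have to be made. C5-C3 and C9-O4 are the two new bonds. The methylene end C5 sits on C6, which carries the methoxy group, and it joins the carbonyl carbon C3 of `[O:4]=[CH:3]C(F)F`. The other methylene end, C9, sits on C2, which carries the methyl group, and it joins the oxygen O4. No bond breaks outright. C3-O4 drops to a single bond. C5-C6 drops to a single bond, C2-C9 drops to a single bond, and C6-C2 rises to a double bond. The drawn product `CO[C:6]1=[C:2](C)[CH2:9][O:4][C@@H:3](C(F)F)[CH2:5]1` has a ring of six atoms: C6, C2, C9, O4, C3 and C5.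

The step drawn here, read from left to right, is a hetero-Diels-Alder reaction of a diene with a heterodienophile.

The saddle point here is exo, and its reacting atoms form a ring of six atoms. It was optimised at B3LYP-D3(BJ)/def2-SVP, as were the minima on both sides, and every other level is a single point on those geometries. How high is the barrier at each level, and how far does each single point stand from the geometry's own level?

One convention comes in here: energies are given in electronic energy at B3LYP-D3(BJ)/def2-SVP in the gas phase and a barrier is counted from the separated molecules, unless something else is named. The level that found the geometry yields a 9.2 kcal/mol barrier in electronic energy above the separated molecules at B3LYP-D3(BJ)/def2-SVP in the gas phase. The next single point brings a 14.8 kcal/mol barrier in electronic energy above the separated molecules at B3LYP/6-31G(d)//B3LYP-D3(BJ)/def2-SVP in the gas phase. Then comes a 12.2 kcal/mol barrier in electronic energy above the separated molecules at M06-2X/6-31G(d)//B3LYP-D3(BJ)/def2-SVP in the gas phase. Another single point brings a 14.0 kcal/mol barrier in electronic energy above the separated molecules at ωB97X-D/6-311+G(d,p)//B3LYP-D3(BJ)/def2-SVP in the gas phase. The last of them has a 16.2 kcal/mol barrier in electronic energy above the separated molecules at ωB97X-D/def2-TZVP//B3LYP-D3(BJ)/def2-SVP in the gas phase.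

What about the energy between the two sides of the step? The geometry's own level assigns the step a reaction energy that comes to -32.5 kcal/mol in electronic energy between the separate, relaxed molecules of the two sides at B3LYP-D3(BJ)/def2-SVP in the gas phase. The single points, in the same order, begin with a reaction energy that comes to -27.1 kcal/mol in electronic energy between the separate, relaxed molecules of the two sides at B3LYP/6-31G(d)//B3LYP-D3(BJ)/def2-SVP in the gas phase. Next stands a reaction energy that comes to -38.6 kcal/mol in electronic energy between the separate, relaxed molecules of the two sides at M06-2X/6-31G(d)//B3LYP-D3(BJ)/def2-SVP in the gas phase. Then we reach a reaction energy that comes to -31.3 kcal/mol in electronic energy between the separate, relaxed molecules of the two sides at ωB97X-D/6-311+G(d,p)//B3LYP-D3(BJ)/def2-SVP in the gas phase. The order closes with a reaction energy that comes to -30.3 kcal/mol in electronic energy between the separate, relaxed molecules of the two sides at ωB97X-D/def2-TZVP//B3LYP-D3(BJ)/def2-SVP in the gas phase.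

Now return to the barrier and set each single point against the geometry's own level, taking the levels in that same order. To begin, from B3LYP-D3(BJ)/def2-SVP to B3LYP/6-31G(d)//B3LYP-D3(BJ)/def2-SVP the barrier, counted from the separated molecules, rises by 5.6 kcal/mol; both barriers are in electronic energy in the gas phase. Next in line, from B3LYP-D3(BJ)/def2-SVP to M06-2X/6-31G(d)//B3LYP-D3(BJ)/def2-SVP the barrier, counted from the separated molecules, rises by 3.0 kcal/mol; both barriers are in electronic energy in the gas phase. Then, from B3LYP-D3(BJ)/def2-SVP to ωB97X-D/6-311+G(d,p)//B3LYP-D3(BJ)/def2-SVP the barrier, counted from the separated molecules, rises by 4.8 kcal/mol; both barriers are in electronic energy in the gas phase. And for the final single point, from B3LYP-D3(BJ)/def2-SVP to ωB97X-D/def2-TZVP//B3LYP-D3(BJ)/def2-SVP the barrier, counted from the separated molecules, rises by 7.0 kcal/mol; both barriers are in electronic energy in the gas phase.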